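`CC(=O)[C@@]1(C)C[C@H:2]2[N:7]=[N:8][C@@H:5]1[CH:6]=[N:4]2`

The reactant is a bicycle with C2 and C5 as its bridgeheads, joined by three bridges of two atoms each. Each pair of bridges closes a six-membered ring. C5 carries one hydrogen and stands next to a quaternary carbon that bears an acetyl group and a methyl group. C2 also carries one hydrogen, and its neighbours are a methylene group, N7 and N4. One bridge is that methylene group and the quaternary carbon, so the acetyl group stands one atom from C5 and two atoms from C2. The second bridge is N7 and N8, joined by a double bond, with N8 on C5 and N7 on C2. The third bridge is C6 and N4, also joined by a double bond, with C6 on C5 and N4 on C2. C6 carries one hydrogen and N4 carries none.

The step as drawn runs `CC(=O)[C@@]1(C)C[C@H:2]2[N:7]=[N:8][C@@H:5]1[CH:6]=[N:4]2>>CC(=O)[C@@]1(C)C[CH:2]=[N:4][CH:6]=[CH:5]1.[N:8]#[N:7]`.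

The step drawn here, read from left to right, is a retro-Diels-Alder loss of dinitrogen from the bicyclic adduct of an azine and an alkene.

Two bonds break, C5-N8 and N7-C2, and N8-N7 rises to a triple bond as dinitrogen leaves. In the six-membered ring left behind, C5-C6 rises to a double bond, C2-N4 rises to a double bond and N4-C6 drops to a single bond. C2, N4, C6 and C5 then form a chain of four atoms with two double bonds. The quaternary carbon and the methylene group have no bond among those that change. Both stay in the new ring, and the quaternary carbon keeps its acetyl and methyl groups.

The forecaster judged that neither C2 nor C5 would be much better stabilised as a radical centre. The forecaster reasoned that C5-N8 should lengthen before N7-C2 because of the quaternary carbon next to C5. It expected N7-C2 to follow within the same transition region. The forecaster expected a strongly exothermic step because dinitrogen should be a very stable product. It also expected the remaining ring to gain conjugation. The forecaster concluded that the transition state should come early. It reasoned that the conjugation developing in the new ring should lower the barrier. It also guessed a value for that barrier. The forecaster pictured a path in a single stage through one transition state, with no intermediate.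

The path can now be followed from the reactant end. What follows is electronic energy at B3LYP-D3(BJ)/def2-SVP in the gas phase wherever nothing else is named, with each barrier counted from the minimum at the reactant end of the path. By bond order is meant the Wiberg bond order in the IAO basis, by charge the IAO charge. What there is to look at in the molecule is the pair of bonds that tie N7 and N8 to the ring carbons, each with its length and its bond order. At 2% of the stretch of the path in which the bonds change the electronic energy at B3LYP-D3(BJ)/def2-SVP in the gas phase is 1.8 kcal/mol above the minimum at the reactant end of the path, with C5-N8 at 1.60 Å (bond order 0.86), N7-C2 at 1.56 Å (0.88).

The same two bonds are next inspected at the top of the climb. Where does the transition state lie? The transition state comes at 27% of the stretch of the path in which the bonds change. At 27% of the stretch of the path in which the bonds change the electronic energy at B3LYP-D3(BJ)/def2-SVP in the gas phase is 7.7 kcal/mol above the minimum at the reactant end of the path, with C5-N8 at 1.87 Å (bond order 0.55), N7-C2 at 1.78 Å (0.60). At 27% of that stretch the path is not yet at its end: the energy there lies 42.1 kcal/mol above the minimum at the product end of the path. The calculation gives a reaction energy in electronic energy between the minima at the two ends of the path at B3LYP-D3(BJ)/def2-SVP in the gas phase that comes to -34.4 kcal/mol.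

How high is the climb? The calculation finds a barrier in electronic energy above the minimum at the reactant end of the path at B3LYP-D3(BJ)/def2-SVP in the gas phase that comes to 7.7 kcal/mol. Beside it stands a barrier in electronic energy above the minimum at the reactant end of the path at ωB97M-V/def2-TZVP//B3LYP-D3(BJ)/def2-SVP in the gas phase that comes to 11.0 kcal/mol. On the height of the climb, the blind forecast of 24.0 kcal/mol for the barrier in electronic energy above the minimum at the reactant end of the path at B3LYP-D3(BJ)/def2-SVP in the gas phase lies 16.3 kcal/mol over the calculated value. As for the place of the saddle point on the path, the blind forecast that the transition state would be early holds: judged by how far the bond changes have come, the transition state is early.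

Do C5-N8 and N7-C2 change together or one after the other? C5-N8 and N7-C2 are about equally far along at the transition state. C5-N8 is half changed at 33% of the stretch of the path in which the bonds change, and N7-C2 is half changed at 36% of that stretch. The blind forecast that C5-N8 would change before N7-C2 along the path stays open: the calculation does not settle it.

Next comes the shape of the path as a whole. The forecast that the path would run in one stage holds: the path has a single stage.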